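Bonds to break in `COC[C@:7]1([Cl:8])[N:5]=[N:4]1>>COC[C:7][Cl:8].[N:5]#[N:4]`: C7-N5 and C7-N4. No new bond is drawn between atoms that start apart. N5-N4 is drawn double in the reactant and triple in the product. The reactant is drawn as a three-membered ring with a nitrogen-nitrogen double bond in it. C7 starts with four bonds, to N5, N4, Cl8 and the chain carbon, and ends with two, to Cl8 and the chain carbon. The methoxymethyl chain and the chlorine stay on that carbon throughout the drawing.

As drawn, from left to right, this step is a loss of dinitrogen from a diazirine to a carbene.

Open questions for later me: how high is the saddle point, and what exactly is that height counted from? If the same geometries get other levels, how far does the number move? And what happens to it once a continuum surrounds the molecule?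

The level is ωB97M-V/def2-TZVP//B3LYP-D3(BJ)/def2-SVP in the gas phase and the energies are given in electronic energy, unless something else is named; a barrier is counted from the reactant at its lowest located minimum.

The climb from the diazirine comes out as a barrier of 33.6 kcal/mol in electronic energy above the reactant at its lowest located minimum at ωB97M-V/def2-TZVP//B3LYP-D3(BJ)/def2-SVP in the gas phase.

Now the zero. One molecule goes in and two come out, so the reactant side has no complex of two partners to count from. The minimum at the reactant end of the path is a starting point of its own, though, and the calculation has a barrier of 33.6 kcal/mol in electronic energy above the minimum at the reactant end of the path at ωB97M-V/def2-TZVP//B3LYP-D3(BJ)/def2-SVP in the gas phase.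

Next question: what do other levels make of the same saddle point? The barrier in electronic energy above the reactant at its lowest located minimum in the gas phase, always with the saddle point and the minima on both sides as optimised at B3LYP-D3(BJ)/def2-SVP, comes to 33.3 kcal/mol at B3LYP-D3(BJ)/def2-SVP, 32.0 kcal/mol at B3LYP-D3(BJ)/6-31G(d), 39.7 kcal/mol at M06-2X/6-31G(d), 35.4 kcal/mol at ωB97X-D/def2-TZVP and 33.6 kcal/mol at ωB97M-V/def2-TZVP.

Each of these also has an offset worth writing down separately. For the smaller basis with the same functional, set against B3LYP-D3(BJ)/def2-SVP, B3LYP-D3(BJ)/6-31G(d)//B3LYP-D3(BJ)/def2-SVP lowers the barrier, counted from the reactant at its lowest located minimum, by 1.3 kcal/mol, both in electronic energy in the gas phase. Next in the row, set against B3LYP-D3(BJ)/def2-SVP, M06-2X/6-31G(d)//B3LYP-D3(BJ)/def2-SVP raises the barrier, counted from the reactant at its lowest located minimum, by 6.4 kcal/mol, both in electronic energy in the gas phase. And for the one after it, set against B3LYP-D3(BJ)/def2-SVP, ωB97X-D/def2-TZVP//B3LYP-D3(BJ)/def2-SVP raises the barrier, counted from the reactant at its lowest located minimum, by 2.1 kcal/mol, both in electronic energy in the gas phase.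

Last, the continuum, with two models in each of two media. Going from the gas phase to a conductor-like polarizable continuum model of toluene at B3LYP-D3(BJ)/def2-SVP, in electronic energy, moves the barrier, counted from the reactant at its lowest located minimum, by 0.0 kcal/mol, which counts as about the same. With the other model in that medium, going from the gas phase to the SMD (solvation model based on density) continuum model of toluene at B3LYP-D3(BJ)/def2-SVP, in electronic energy, moves the barrier, counted from the reactant at its lowest located minimum, by 0.8 kcal/mol, which counts as about the same. Turning to the second medium, going from the gas phase to a conductor-like polarizable continuum model of acetonitrile at B3LYP-D3(BJ)/def2-SVP, in electronic energy, moves the barrier, counted from the reactant at its lowest located minimum, by 0.0 kcal/mol, which counts as about the same. And for its other model, going from the gas phase to the SMD (solvation model based on density) continuum model of acetonitrile at B3LYP-D3(BJ)/def2-SVP, in electronic energy, raises the barrier, counted from the reactant at its lowest located minimum, by 1.1 kcal/mol.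

Now where the step leads.

The path closes with a reaction energy in electronic energy between the minima at the two ends of the path at B3LYP-D3(BJ)/def2-SVP in the gas phase that comes to 10.7 kcal/mol.

It also has a reaction energy in electronic energy between the minima at the two ends of the path at ωB97M-V/def2-TZVP//B3LYP-D3(BJ)/def2-SVP in the gas phase that comes to 5.7 kcal/mol.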